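Start with the groups that sit on the reacting atoms, as drawn in `CC(=O)[N-:2][N+:1](C)=[CH2:6].C=CC[CH:8]=[CH2:4]>>C=CC[C@H:8]1[N:2](C(C)=O)[N:1](C)[CH2:6][CH2:4]1`. The step drawn here, read from left to right, is a 1,3-dipolar cycloaddition of an azomethine imine to an alkene. The azomethine imine carries an acetyl group on N2, the nitrogen with the formal negative charge, and a methyl group on N1, the nitrogen with the formal positive charge. N1 is double-bonded to C6, an unsubstituted methylene end. The other molecule is a five-carbon diene with a double bond at each end of its chain. Its reacting double bond joins C4, a methylene end, to C8, which bears one hydrogen and an allyl group. The product side holds one neutral molecule, a pyrazolidine, with a saturated five-membered ring of two neighbouring nitrogens and three carbons. The new carbon-carbon bond is C6-C4, and the new carbon-nitrogen bond is N2-C8. C6-N1 drops to a single bond. C4-C8 drops to a single bond. N1 now has three single bonds, to its methyl group, N2 and C6, and N2 has three, to its acetyl group, N1 and C8. The formal charges are gone. C8 is a stereocentre in the product, drawn as one configuration. Both levels are run on one set of geometries, from B3LYP-D3(BJ)/def2-SVP; the energies are electronic, in the gas phase; by reaction energy is meant the difference between the separate, relaxed molecules of the two sides. The reaction energy of this step is -50.2 kcal/mol at B3LYP-D3(BJ)/def2-SVP, -51.4 kcal/mol at ωB97M-V/def2-TZVP; that is a shift of -1.2 kcal/mol. Over 238 counted steps of this class, the same change of level shifts the reaction energy by -1.9 kcal/mol in the median, by -2.9 kcal/mol to -0.7 kcal/mol in eight of ten; among those counted, this step lies inside that span. For a further step in this class, take 1.9 kcal/mol off its reaction energy at B3LYP-D3(BJ)/def2-SVP to estimate the one at ωB97M-V/def2-TZVP, usually to within 1.2 kcal/mol, that span's farthest reach from its median; what the margin covers is the shift's spread among the counted steps, not the error of either level. This step by the rule: -50.2 kcal/mol less 1.9 kcal/mol comes to -52.1 kcal/mol; the value computed at ωB97M-V/def2-TZVP is -51.4 kcal/mol, a gap of 0.7 kcal/mol, inside the margin.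

How often such an estimate holds was counted on some computed cases of the class; for further cases it may hold less often.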